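The diene `CO[C:9]([CH:6]=[CH2:4])=[CH2:1]` carries a methoxy group on C9, the inner carbon joined to the methylene end C1 and to C6, whose double bond runs out to the other methylene end, C4. The other molecule, `C[C:2](C)=[S:7]`, has two methyl groups on C2, the carbon of its carbon-sulfur double bond. C1 and C4 each carry two hydrogens, C6 carries one, and C9 none. The step is drawn as `CO[C:9]([CH:6]=[CH2:4])=[CH2:1].C[C:2](C)=[S:7]>>CO[C:9]1=[CH:6][CH2:4][C:2](C)(C)[S:7][CH2:1]1`. As drawn, from left to right, this step is a hetero-Diels-Alder reaction of a diene with a thiocarbonyl compound. Two bonds form: C4-C2 joins one end of the diene to the carbon of the thiocarbonyl group, and C1-S7 joins the other end to the sulfur. C2-S7 drops to a single bond. C9-C1 and C4-C6 each drop to a single bond, and C6-C9 rises to a double bond. The product `CO[C:9]1=[CH:6][CH2:4][C:2](C)(C)[S:7][CH2:1]1` is a six-membered ring with one sulfur atom, S7, in it; C2 now bears its two methyl groups beside S7 and C4, and the methoxy group stands on C9, at the one double bond of the ring. Barriers from the separated molecules, in electronic energy, in the gas phase, on geometries optimised at B3LYP-D3(BJ)/def2-SVP. This step's barrier is 15.7 kcal/mol at M06-2X/def2-TZVP and 17.0 kcal/mol at ωB97M-V/def2-TZVP: it moves by +1.3 kcal/mol. In its class the 148 steps computed alike have a median move of +0.6 kcal/mol; eight of ten moves range from -0.5 kcal/mol to +1.2 kcal/mol: this step lies over the upper end of that span. A median move of +0.6 kcal/mol is less than the scatter around it: the allowance counts for more than the median; for a next step computed alike expect the barrier at ωB97M-V/def2-TZVP within 1.1 kcal/mol of its barrier at M06-2X/def2-TZVP plus the class's median: eight of ten or more of the counted steps lay inside. By themselves this step's two barriers differ by 1.3 kcal/mol; once the median is added the distance is 0.7 kcal/mol (the sum: 16.3 kcal/mol): within the allowance; the allowance is the greater distance from the median to an end of the span, so a step past the end nearer the median may still lie within it. The 148 steps counted do not include this step.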